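A: In `C1COC(/[CH:6]=[CH:3]\[O:9][CH2:7][CH:2]=[CH2:5])O1`, C6 carries a dioxolane ring through the acetal carbon of that five-membered ring. C6 is double-bonded to C3, and the double bond is drawn cis, with the dioxolane ring and O9 on the same side. C3 carries O9, O9 carries the methylene C7, and C7 carries C2, which is double-bonded to the terminal methylene C5. No other group sits on these six atoms.

B: Which bonds change?

A: The whole step is `C1COC(/[CH:6]=[CH:3]\[O:9][CH2:7][CH:2]=[CH2:5])O1>>C1COC([C@H:6]([CH2:5][CH:2]=[CH2:7])[CH:3]=[O:9])O1`. C6-C5 forms and O9-C7 breaks. C3-O9 rises to a double bond, and so does C7-C2. C6-C3 drops to a single bond, and so does C2-C5. The product `[CH2:7]=[CH:2][CH2:5][C@H:6]([CH:3]=[O:9])C1OCCO1` has an aldehyde group at C3 and a new stereocentre at C6, which still carries the dioxolane ring.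

B: Then where is the fork, if both paths make and break the same bonds?

A: It lies in the shape. C6, C3, O9, C7, C2 and C5 form a ring of six atoms at the transition state, and the two paths go by the names of that shape: boat and chair. Both lead to the same product.

B: What would somebody say who sees only the structures?

A: The forecaster reasoned that the chair would stagger the two ends of the ring. The forecaster thought that the boat would lay the two halves of the ring over one another. It reasoned that no tether or ring fusion would force a boat here. The forecaster expected that the acetal group would be tolerated in the chair and would eclipse the allyl fragment in the boat. The forecaster expected that the chair transition state would lie below the boat by a gap of the kind expected for open-chain allyl vinyl ethers. It thought that the acetal group might trim that gap slightly.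

B: Now the energies.

A: The level is ωB97M-V/def2-TZVP//B3LYP-D3(BJ)/def2-SVP in the gas phase and the energies are given in electronic energy, unless something else is named; a barrier is counted from the reactant at its lowest located minimum. On the order of the two paths, the blind forecast that the chair path would have the lower barrier holds: the barrier in electronic energy above the reactant at its lowest located minimum at ωB97M-V/def2-TZVP//B3LYP-D3(BJ)/def2-SVP in the gas phase on the chair path, 29.9 kcal/mol, is lower than that on the boat path, 35.1 kcal/mol. The blind forecast of 3.5 kcal/mol for the gap by which the chair path would lie below the other, both barriers taken in electronic energy above the reactant at its lowest located minimum at ωB97M-V/def2-TZVP//B3LYP-D3(BJ)/def2-SVP in the gas phase, came out 1.7 kcal/mol too small, which counts as a hit.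

B: Where does that leave the fork?

A: The chair path is favoured over the boat path, of the paths computed. In the computed energies, the barrier in electronic energy above the reactant at its lowest located minimum at ωB97M-V/def2-TZVP//B3LYP-D3(BJ)/def2-SVP in the gas phase of the chair path lies 5.2 kcal/mol below that of the boat path.

B: And the product side of each path?

A: There, the reaction energy in electronic energy between the separate, relaxed molecules of the two sides at ωB97M-V/def2-TZVP//B3LYP-D3(BJ)/def2-SVP in the gas phase on the boat path, -19.4 kcal/mol, and that on the chair path, -19.0 kcal/mol, are about the same.

B: Then look at the transition states themselves. Start with the bond that breaks.

A: The optimised structures give this comparison: O9-C7 at the chair transition state, 1.92 Å, is shorter than that bond at the boat transition state, 2.02 Å.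

B: How far have the forming and breaking bonds come overall?

A: The bond orders are of Wiberg's kind, in the IAO basis, at B3LYP-D3(BJ)/def2-SVP. On that measure, the mean share of their change in bond order that the two forming and breaking bonds have made at the boat transition state, 44%, and that at the chair transition state, 41%, are about the same. The transition state is central in both paths.

B: Which of the two bonds has moved on at the boat saddle point?

A: At the boat transition state, C6-C5 is less advanced than O9-C7.

B: And at the chair saddle point?

A: At the chair transition state, O9-C7 is further along than C6-C5.

B: Is there a single figure for how the two bonds keep pace?

A: Yes, the synchronicity: the synchronicity at the chair transition state, 0.71, is larger than that at the boat transition state, 0.61.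

B: How far apart do C6 and C5 stand?

A: In the calculation, C6-C5 at the chair transition state, 2.38 Å, is shorter than that bond at the boat transition state, 2.47 Å.

B: Does the C6-C5 distance at the transition state go along with the barrier?

A: In this pair the lower barrier in electronic energy above the reactant at its lowest located minimum at ωB97M-V/def2-TZVP//B3LYP-D3(BJ)/def2-SVP in the gas phase goes with the shorter C6-C5 distance at the transition state.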